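The question is what barrier, what lengths of the two forming bonds and what kind of transition state belong to the step `O=C1CC[N+:1](=[CH2:4])[N-:7]1.C[C:9]([N+](=O)[O-])=[CH2:3]>>C[C@:9]1([N+](=O)[O-])[N:7]2C(=O)CC[N:1]2[CH2:4][CH2:3]1`. The forecaster could see the structures, the bonds that change, the level, the medium and what was asked; it could see no number of the calculation.

The step drawn here, read from left to right, is a 1,3-dipolar cycloaddition of an azomethine imine to an alkene.

Partner A is `[CH2:4]=[N+:1]1CCC(=O)[N-:7]1`, which bears N1, C4 and N7, and partner B is `[CH2:3]=[C:9](C)[N+](=O)[O-]`, which bears C3 and C9.

Partner A is a five-membered ring with a carbonyl group. In that ring N1 and N7 are bonded to each other, and N7 is also bonded to the carbonyl carbon. N1 carries a formal positive charge and a double bond to the methylene carbon C4, while N7 carries a formal negative charge. In partner B, C9 bears a methyl group and the nitro group and is double-bonded to the methylene carbon C3. Two bonds form, C4-C3 and N7-C9. C4-N1 drops to a single bond, and C3-C9 drops to a single bond. The drawn product holds two five-membered rings that share a nitrogen-nitrogen bond.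

The forecaster reasoned that the nitro group on C9 would drain electron density from the alkene and make C3 the most electrophilic position. It argued that the lone pair on N7 would be delocalized into the adjacent carbonyl. The forecaster mistakenly concluded that C4 should be the effective nucleophilic end of the dipole, with a large coefficient in its highest filled orbital; in an azomethine imine the nucleophilic end, with the larger coefficient, is the terminal nitrogen, here N7. It expected the C4-C3 bond to form well ahead of the N7-C9 bond. The forecaster expected C4-C3 to be fairly short at the transition state. It expected N7-C9 to remain long there. The forecaster judged that partner B should be a quite reactive partner for a dipole that is not strongly stabilized. From that reactivity it inferred a figure for the barrier above the complex of the two partners. The forecaster expected an early transition state because one bond would still be far from formed and the other only partly formed.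

The first matter is the geometry of the saddle point. The optimised structure has a single imaginary frequency of 378i cm-1. Along the carbon-carbon contact it shows a C4-C3 distance of 2.07 Å at the transition state.

The forecast of 2.15 Å for C4-C3 proved 0.08 Å too long, which counts as a hit.

Across the contact between nitrogen and carbon the structure has an N7-C9 distance of 2.41 Å.

The forecast of 2.60 Å for N7-C9 proved 0.19 Å too long.

The finished ring has a C4-C3 distance of 1.55 Å at the product end of the path and an N7-C9 distance of 1.41 Å.

The next matter concerns the bonds themselves. Charges are IAO charges and bond orders are Wiberg bond orders in the IAO basis, at B3LYP-D3(BJ)/def2-SVP. The saddle point carries a C4-C3 bond order of 0.45 at the transition state and an N7-C9 bond order of 0.21. The two bonds drawn double in the partners stand at a C4-N1 bond order of 1.34 and a C3-C9 bond order of 1.46. C4-C3 has covered 45% of the way to its product bond order, and N7-C9 has covered 21% of the way to its product bond order. The two forming bonds have made 33% of their change in bond order on average.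

On the position of the saddle point along the path: the blind forecast that the transition state would be early holds: this is an early transition state.

The path runs in one stage, and along the path C4-C3 changes before N7-C9. The structure has a synchronicity of 0.63 at the transition state. Of the stretching of the two forming bonds in the imaginary mode, C4-C3 makes up 87%.

The charges of the reacting atoms are the next thing to consider. N7 starts with -0.36 e on N7 at the reactant end of the path and arrives with -0.29 e on N7 at the transition state. C4 starts with -0.20 e on C4 at the reactant end of the path and arrives with -0.16 e on C4 at the transition state. Charge also passes between the two molecules: partner A has given up 0.09 e of charge at the transition state, and partner B has taken up 0.09 e of charge at the transition state.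

The frontier orbitals come next. Partner A has the HOMO of partner A at -6.2 eV at B3LYP-D3(BJ)/def2-SVP and the LUMO of partner A at -1.7 eV at B3LYP-D3(BJ)/def2-SVP. Partner B has the HOMO of partner B at -8.1 eV at B3LYP-D3(BJ)/def2-SVP and the LUMO of partner B at -2.5 eV at B3LYP-D3(BJ)/def2-SVP. Set against each other, the gap from the HOMO of partner B to the LUMO of partner A at B3LYP-D3(BJ)/def2-SVP, 6.4 eV, is larger than the gap from the HOMO of partner A to the LUMO of partner B at B3LYP-D3(BJ)/def2-SVP, 3.7 eV.

The energies remain. Here the level is ωB97M-V/def2-TZVP//B3LYP-D3(BJ)/def2-SVP in the gas phase, energies are told in enthalpy and a barrier is measured from the complex of the two partners, save where something else is named. The path computed for this step runs through the exo saddle point, though the endo one is lower in energy. The electronic distortion energy of partner A at B3LYP-D3(BJ)/def2-SVP in the gas phase, 11.1 kcal/mol, and that of partner B, 10.1 kcal/mol, are about the same. Between the deformed molecules the calculation finds an electronic interaction energy of -21.9 kcal/mol between the two distorted partners at the transition state at B3LYP-D3(BJ)/def2-SVP in the gas phase. The step as a whole has a -35.9 kcal/mol reaction energy in enthalpy between the minima at the two ends of the path at ωB97M-V/def2-TZVP//B3LYP-D3(BJ)/def2-SVP in the gas phase. The climb to the saddle point comes out as a 14.8 kcal/mol barrier in enthalpy above the complex of the two partners at ωB97M-V/def2-TZVP//B3LYP-D3(BJ)/def2-SVP in the gas phase.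

The blind forecast of 13.0 kcal/mol for the barrier in enthalpy above the complex of the two partners at ωB97M-V/def2-TZVP//B3LYP-D3(BJ)/def2-SVP in the gas phase proved 1.8 kcal/mol too low, which counts as a hit.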